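What sits at the reacting atoms of `Cl[C:3]#[N+:6][O-:7].C[C:9](C)=[N:1]C1CC1>>C[C:9]1(C)[O:7][N:6]=[C:3](Cl)[N:1]1C1CC1`? On the left, C3 carries a chlorine atom, N1 carries a cyclopropyl group and C9 carries two methyl groups. The step drawn here, read from left to right, is a 1,3-dipolar cycloaddition of a nitrile oxide to an imine. Take the nitrile oxide `Cl[C:3]#[N+:6][O-:7]`: you read a chain of C3, N6 and O7, with a triple bond between C3 and N6, a positive formal charge on N6 and a negative one on O7. And the imine `C[C:9](C)=[N:1]C1CC1`? Its double bond joins C9 to N1. Which bonds must form? Two: C3-N1 forms, tying the chlorine-bearing carbon to the imine nitrogen, and O7-C9 forms, tying the oxygen of the nitrile oxide to the imine carbon. C3-N6 drops to a double bond, and N1-C9 drops to a single bond. What do you find in `C[C:9]1(C)[O:7][N:6]=[C:3](Cl)[N:1]1C1CC1`? A new ring closed through C3, N6, O7, C9 and N1, with the formal charges gone. C3 now bears chlorine, N1 and its double bond to N6, while C9 bears O7, N1 and the two methyl groups. Gas phase, electronic energies, barriers from the separated molecules; the geometries come from B3LYP-D3(BJ)/def2-SVP. Between B3LYP-D3(BJ)/def2-SVP and B3LYP-D3(BJ)/def2-TZVP this step's barrier moves by +2.6 kcal/mol: from 2.0 kcal/mol to 4.6 kcal/mol. The moves of 76 steps computed alike in its class have the median +3.1 kcal/mol; eight of ten are found in the span from +2.1 kcal/mol to +4.2 kcal/mol: this step lies inside that span. For a next step computed alike expect the barrier at B3LYP-D3(BJ)/def2-TZVP within 1.1 kcal/mol of its barrier at B3LYP-D3(BJ)/def2-SVP plus the class's median: for eight of ten or more of the counted steps the allowance was enough. Left as it stands, this step's 2.0 kcal/mol at B3LYP-D3(BJ)/def2-SVP lies 2.6 kcal/mol from its barrier at B3LYP-D3(BJ)/def2-TZVP; with the median added the sum reads 5.1 kcal/mol and misses by 0.5 kcal/mol: within the allowance. The 76 steps counted do not include this step.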